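`COc1cccc(C[CH2:3][C:9](=O)[CH:6]=[N+:5]=[N-:1])c1`

The reacting atoms lie in a short chain: the carbonyl carbon C9 carries the methylene carbon C3 on one side and, on the other, C6, which bears one hydrogen and the diazo group, as the reaction drawn here has it: `COc1cccc(C[CH2:3][C:9](=O)[CH:6]=[N+:5]=[N-:1])c1>>COc1cccc(C[CH2:3][CH:6]=[C:9]=O)c1.[N:5]#[N:1]`.

The step drawn here, read from left to right, is a Wolff rearrangement.

The reactant `COc1cccc(C[CH2:3][C:9](=O)[CH:6]=[N+:5]=[N-:1])c1` is a diazo ketone. Its aromatic ring carries a methoxy group and, meta to that group, a chain of two methylene carbons that ends in C9; C3 is the methylene carbon bonded to C9. In the diazo group, N5 is bonded to C6 and carries a formal positive charge, and it is double-bonded to the terminal atom N1, which carries a formal negative charge. The product `COc1cccc(C[CH2:3][CH:6]=[C:9]=O)c1` is a ketene, in which C6 bears C3 and one hydrogen. C9 there has two partners, C6 and its oxygen, and is double-bonded to each. The other product, `[N:5]#[N:1]`, is dinitrogen, a molecule of N5 and N1 joined by a triple bond and bonded to no carbon. C3-C6 is the new bond on the product side. C3-C9 is gone from that side, and C6-N5 is gone as well. C9-C6, drawn as a single bond in the reactant, rises to a double bond.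

The comparison is of electronic energies in the gas phase; one set of geometries, optimised at B3LYP-D3(BJ)/def2-SVP, serves both levels; by reaction energy is meant the difference between the separate, relaxed molecules of the two sides.

At M06-2X/def2-TZVP this step's reaction energy is -30.0 kcal/mol; at ωB97M-V/def2-TZVP it is -31.1 kcal/mol; that is a shift of -1.1 kcal/mol.

Within the class, over 110 counted steps, the shift has its median at -1.4 kcal/mol; -1.6 kcal/mol to -1.2 kcal/mol holds eight of ten; this step is among those counted and lies over that span.

With a further step of this class in hand, take 1.4 kcal/mol off the value at M06-2X/def2-TZVP, and the result estimates that step's reaction energy at ωB97M-V/def2-TZVP, with a margin of 0.2 kcal/mol, that span's farthest reach from its median; the margin is on the shift between the two levels alone, not on how accurate either level is.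

Applied to this step, the rule turns -30.0 kcal/mol into -31.4 kcal/mol (less 1.4 kcal/mol), where ωB97M-V/def2-TZVP gives -31.1 kcal/mol; the two values lie 0.3 kcal/mol apart, outside the margin.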